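I look at the drawing. The starting molecule is `CC[CH2:9][C:6]1([Se@@:5](C)=[O:1])CC[CH2:7]1`. It has a four-membered ring. One ring carbon, C6, carries a propyl chain and a selenium atom, Se5. Se5 carries a methyl group and an oxygen, O1. I note two neighbours of C6 that matter here: C9 in the chain and C7 in the ring. H9 sits on C9. H7 sits on C7.

Now the fork. I take path 1 as drawn: `CC[CH2:9][C:6]1([Se@@:5](C)=[O:1])CCC1>>CC[CH:9]=[C:6]1CCC1.C[Se:5][OH:1]`. H9-O1 forms there. H9-C9 breaks, and C6-Se5 breaks. C9-C6 rises to a double bond, and Se5-O1 drops to a single bond. C9 lies outside the ring, and the hydrocarbon product is `CCC=C1CCC1`.

Now path 2 as drawn: `CCC[C:6]1([Se@@:5](C)=[O:1])CC[CH2:7]1>>CCC[C:6]1=[CH:7]CC1.C[Se:5][OH:1]`. H7-O1 forms there. H7-C7 breaks, and C6-Se5 breaks. C7-C6 rises to a double bond, and Se5-O1 drops to a single bond. C7 lies in the ring, and the hydrocarbon product is `CCCC1=CCC1`. Each path also gives `C[Se]O`. I commit to this reading: one kind of change, two different hydrogens, two different double bonds.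

What should I expect from the structures alone? The forecaster reasoned that the two paths would differ only in which neighbouring hydrogen is taken. The forecaster thought that the flexible propyl chain would rotate H9 toward O1 at small cost. The forecaster reasoned that a double bond outside the ring would leave the ring intact. The forecaster argued that H7 would be tied to the ring. The forecaster reasoned that a double bond inside the four-membered ring would flatten the ring and add angle distortion. The forecaster argued that the transition state would already feel part of that penalty because C6 and C7 should both move toward planar geometry. The forecaster expected that path 1 would have the lower barrier.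

Unless something else is named, barriers are counted from the reactant at its lowest located minimum and given in electronic energy, in the gas phase, at ωB97M-V/def2-TZVP//B3LYP-D3(BJ)/def2-SVP. On the two barriers, the blind forecast that path 1 would have the lower barrier does not hold: the barrier in electronic energy above the reactant at its lowest located minimum at ωB97M-V/def2-TZVP//B3LYP-D3(BJ)/def2-SVP in the gas phase on path 2, 29.3 kcal/mol, and that on path 1, 28.6 kcal/mol, are about the same.

I go to the geometry now, taking the chain hydrogen to start with. The saddle point of this path shows 1.34 Å for H9-O1 and 1.28 Å for H9-C9 and 2.58 Å for C6-Se5 at the transition state of path 1. I turn to the ring hydrogen. The saddle point there shows 1.31 Å for H7-O1 and 1.30 Å for H7-C7 and 2.59 Å for C6-Se5 at the transition state of path 2. I have three distances for each path, and I keep them side by side.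

What separates the two barriers? The barrier in electronic energy above the reactant at its lowest located minimum at ωB97M-V/def2-TZVP//B3LYP-D3(BJ)/def2-SVP in the gas phase of path 1 and that of path 2 lie 0.7 kcal/mol apart, which counts as about the same. I write that down and commit to it: path 1 and path 2 lie too close to name a winner.

Next I ask how far the hydrogen transfer has come on each path. I fix the measure for that. By bond order is meant the Wiberg bond order in the IAO basis, at B3LYP-D3(BJ)/def2-SVP. I begin with the chain hydrogen: at the transition state of path 1, H9-C9 and H9-O1 are about equally far along. The ring hydrogen gets the same question, and at the transition state of path 2, H7-C7 and H7-O1 are about equally far along.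

Where on the way from reactant to products do the saddle points stand? The transition state is central in both paths. I now set the two structures against each other as wholes, and the two paths are about the same in the C6-Se5 distance, the mean share of their change in bond order that the three forming and breaking bonds have made and the synchronicity, all at the transition state.

One question remains at the far end of each path: what do the products come to? I compare the two sides of each reaction, and the reaction energy in electronic energy between the separate, relaxed molecules of the two sides at ωB97M-V/def2-TZVP//B3LYP-D3(BJ)/def2-SVP in the gas phase on path 2, 6.5 kcal/mol, is higher than that on path 1, 4.7 kcal/mol.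

I make one closing check on the barriers themselves. The barrier in electronic energy above the reactant at its lowest located minimum at B3LYP-D3(BJ)/def2-SVP in the gas phase on path 2, 20.9 kcal/mol, and that on path 1, 20.5 kcal/mol, are about the same.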